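The bonds to make and break can be read by their labels from the reaction as drawn, `C/[N+:7]([CH2-:2])=[CH:6]\C#N.Cl[C:4]#[CH:1]>>C[N:7]1[CH2:2][C:4](Cl)=[CH:1][C@@H:6]1C#N`: C6-C1 and C2-C4 are the two new ones, and every bond present at the start still links the same two atoms at the end. The step drawn here, read from left to right, is a 1,3-dipolar cycloaddition of an azomethine ylide to an alkyne.

The azomethine ylide, `[CH2-:2]/[N+:7](C)=[CH:6]/C#N`, offers a chain of three atoms: C2, N7 and C6. C2 is a methylene end, carrying two hydrogens and the formal negative charge. N7 carries the formal positive charge and a methyl group, and it is drawn with a double bond to C6. C6 holds one hydrogen and a cyano group, so that group sits directly on a carbon that takes a new bond. The methyl group sits on N7, next to both C2 and C6, and N7 itself gains no new bond.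

The alkyne, `[CH:1]#[C:4]Cl`, brings two atoms to the job. C4 carries a chlorine and C1 carries a hydrogen. The pairing of the ends is fixed by the drawing: the methylene carbon C2 joins C4, the carbon with the chlorine, and C6, the carbon with the cyano group, joins C1, the carbon with the hydrogen. C1-C4 drops to a double bond, from the triple bond of the alkyne.

The product, `C[N:7]1[CH2:2][C:4](Cl)=[CH:1][C@@H:6]1C#N`, is a neutral molecule holding a five-membered ring of one nitrogen and four carbons. Reading round that ring from the nitrogen gives N7, C2, C4, C1 and C6. The one double bond of the ring now lies between C1 and C4, with the chlorine still on C4 and the hydrogen still on C1. N7 has three single bonds and keeps its methyl group. C2 is a plain ring methylene next to N7. C6 now bears four different groups, namely hydrogen, the cyano group, N7 and C1, and it is drawn with a defined configuration. The cyano group keeps its own triple bond throughout.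

At B3LYP-D3(BJ)/def2-SVP in the gas phase: electronic energies, counted from the complex of the two partners; a bond's progress is the share made of its change in Wiberg bond order between the path's two ends. 5.8 kcal/mol is the barrier, -73.7 kcal/mol the reaction energy. The saddle point has C6-C1 at 2.56 Å (bond order 0.18) and C2-C4 at 2.40 Å (bond order 0.22). At the saddle point the two forming bonds have come 20% of their way on the mean; its class, 123 steps computed alike, has a median of 21%, with eight of ten from 15% to 23%: this step lies inside that span. Up to a reaction energy of -67.2 kcal/mol, their median, these steps make up the more downhill half, with saddle points at a median of 19%; the other half at 22%: in this class the bonds have come less far at the saddle points of the more downhill steps; this step is of the more downhill half. Three classes, computed alike and ordered by their median reaction energies, each with that median and, behind it, the median of how far the bonds have come at its saddle points: this step's class, 123 steps: -67.2 kcal/mol, 21%; a transfer of two hydrogens from an amine borane to a carbonyl group, 97 steps: -15.3 kcal/mol, 38%; a Diels-Alder reaction of an azine with an alkene, 210 steps: -7.0 kcal/mol, 42%. In this step's class the bonds have come within 6 points of the class's median in eight of ten or more of the steps: so much to allow for on a next step of the class; less far the more downhill that next step is. At the more reliable ωB97M-V/def2-TZVP the median reaction energy for the Diels-Alder reaction of an azine with an alkene would be about -13 kcal/mol in place of -7.0 kcal/mol.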